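Start with what is drawn. The reactant `[H]/[N:7]=[C:9](/[CH:5]=[C:4](C)C)[NH:8]C` has a central carbon, C9, that carries three things: the imine nitrogen N7 with its hydrogen, the methylamino nitrogen N8, and the vinyl carbon C5. C5 is doubly bonded to C4, and C4 bears two methyl groups. In the product `C[C:4](C)([CH:5]=[C:9]=[NH:7])[NH:8]C` the methylamino group sits on C4 next to those two methyl groups, and C5, C9 and N7 make up a cumulated chain.

The bookkeeping is short. N8-C4 forms. N8-C9 breaks. C4-C5 drops to a single bond, and C9-C5 rises to a double bond. At the transition state N8, C9, C5 and C4 make a four-membered ring, with N7 hanging outside it.

A forecaster who saw only the structures reasoned as follows. The forecaster pictured a shift of nitrogen across a three-carbon unit that should lack a good orbital pathway, and it reasoned that the lone pair on nitrogen could ease this only in part. The price was therefore expected to be high, though the figure the forecaster named is left to the verdict below. The forecaster thought the conjugated starting material would be well stabilised and the cumulated product poorly so, and it reasoned that the transition state should then lie late. The forecaster argued that the growing cumulated chain at C9 would drive the nitrogen off that carbon before it attached at the other end. The forecaster concluded that the path would run in two stages over one saddle.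

Now walk the path. Two conventions come before the numbers: unless something else is named, an energy here is an electronic energy at B3LYP-D3(BJ)/def2-SVP in the gas phase, and a barrier is counted from the minimum at the reactant end of the path; charges are IAO charges and bond orders are Wiberg bond orders in the IAO basis.

The place to look at the start of the bond changes is the gap between the nitrogen and its new carbon, set against the bond it still has. In the calculation, 1% into the stretch of the path in which the bonds change, the electronic energy at B3LYP-D3(BJ)/def2-SVP in the gas phase stands at 26.8 kcal/mol above the minimum at the reactant end of the path; N8-C4 is 2.62 Å long (bond order 0.02), N8-C9 is 1.44 Å long (1.02).

What does the top of the climb cost? The optimised saddle point gives a barrier in electronic energy above the minimum at the reactant end of the path at B3LYP-D3(BJ)/def2-SVP in the gas phase that comes to 59.8 kcal/mol. A single-point check on the same geometry returns a barrier in electronic energy above the minimum at the reactant end of the path at ωB97M-V/def2-TZVP//B3LYP-D3(BJ)/def2-SVP in the gas phase that comes to 59.5 kcal/mol. On the height, the blind forecast of 42.0 kcal/mol for the barrier in electronic energy above the minimum at the reactant end of the path at B3LYP-D3(BJ)/def2-SVP in the gas phase came out 17.8 kcal/mol too low.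

Where on the path does that top sit? According to the calculation, the transition state comes at 43% of the stretch of the path in which the bonds change. As for its position: the blind forecast that the transition state would be late does not hold: judged by how far the bond changes have come, the transition state is early.

Past the top, the same two bonds to nitrogen are the ones to keep watching. Further toward the product, 75% into the stretch of the path in which the bonds change, the electronic energy at B3LYP-D3(BJ)/def2-SVP in the gas phase stands at 47.0 kcal/mol above the minimum at the reactant end of the path; N8-C4 is 1.54 Å long (bond order 0.89), N8-C9 is 1.76 Å long (0.54).

Which of the two bonds to nitrogen moves when? Computed along the path, N8-C4 is half changed at 43% of the stretch of the path in which the bonds change, and N8-C9 is half changed at 74% of that stretch. Turning to the sequence, the blind forecast that N8-C9 would change before N8-C4 along the path does not hold: along the path N8-C4 changes before N8-C9.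

What remains is the overall shape of the path. The forecast that the path would run in two stages holds: the path runs in two stages through a single transition state, with no minimum between them.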